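Two molecules, `C/[CH:3]=[CH:5]/[CH:7]=[CH2:6]` and `Fc1cc(F)cc([CH:1]=[O:4])c1`, are the common start of four paths, and the fork comes in two parts. C3 carries the methyl group, C6 is the methylene end, C1 is the carbonyl carbon bearing the fluorinated aryl ring, and O4 is its oxygen. The ortho pair, drawn as `C/[CH:3]=[CH:5]/[CH:7]=[CH2:6].Fc1cc(F)cc([CH:1]=[O:4])c1>>C[C@@H:3]1[CH:5]=[CH:7][CH2:6][O:4][C@H:1]1c1cc(F)cc(F)c1`, joins the two molecules in one way: C3-C1 forms and C6-O4 forms. The meta pair, drawn as `C/[CH:3]=[CH:5]/[CH:7]=[CH2:6].Fc1cc(F)cc([CH:1]=[O:4])c1>>C[C@H:3]1[CH:5]=[CH:7][CH2:6][C@@H:1](c2cc(F)cc(F)c2)[O:4]1`, joins them in the other way: C6-C1 forms and C3-O4 forms. On all four paths C5-C7 rises to a double bond, and C3-C5, C7-C6 and C1-O4 each drop to a single bond. Either way the product holds a new ring of six atoms.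

Each pair then divides by name into an exo and an endo member. These make the same bonds, and their drawn products differ at C3: `C[C@@H]1C=CCO[C@H]1c1cc(F)cc(F)c1` for exo ortho and `C[C@H]1C=CCO[C@H]1c1cc(F)cc(F)c1` for endo ortho, `C[C@@H]1C=CC[C@@H](c2cc(F)cc(F)c2)O1` for exo meta and `C[C@H]1C=CC[C@@H](c2cc(F)cc(F)c2)O1` for endo meta. At every transition state the reacting atoms form a ring of six atoms.

Three questions are open. How far has each new bond come at the transition state? How high is each barrier? What goes with the barrier across the four paths?

By bond order is meant the Wiberg bond order in the IAO basis, by charge the IAO charge, at B3LYP-D3(BJ)/def2-SVP. In the optimised structures of the ortho pair, C3-C1 stands at 42% of its change in bond order at the transition state of the exo ortho path, and C6-O4 stands at 46% of its change in bond order. The endo partner has the same two bonds in view: C3-C1 stands at 44% of its change in bond order at the transition state of the endo ortho path, and C6-O4 stands at 45% of its change in bond order. The meta pair turns to C6-C1 and C3-O4. Its endo member comes first here: C6-C1 stands at 48% of its change in bond order at the transition state of the endo meta path, and C3-O4 stands at 39% of its change in bond order. For its exo partner, C6-C1 stands at 47% of its change in bond order at the transition state of the exo meta path, and C3-O4 stands at 39% of its change in bond order.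

The heights of the four saddle points come next. Here the level is ωB97M-V/def2-TZVP//B3LYP-D3(BJ)/def2-SVP in the gas phase, energies are told in electronic energy and a barrier is measured from the separated molecules, save where something else is named. In the calculation, in rising order of the barrier in electronic energy above the separated molecules at ωB97M-V/def2-TZVP//B3LYP-D3(BJ)/def2-SVP in the gas phase: the endo meta path, 20.6 kcal/mol; the exo meta path, 22.4 kcal/mol; the endo ortho path, 24.1 kcal/mol; the exo ortho path, 26.6 kcal/mol. The series as a whole spans a range of 6.0 kcal/mol between the lowest and the highest value of the barrier in electronic energy above the separated molecules at ωB97M-V/def2-TZVP//B3LYP-D3(BJ)/def2-SVP in the gas phase in the series. Within the meta pair, the barrier in electronic energy above the separated molecules at ωB97M-V/def2-TZVP//B3LYP-D3(BJ)/def2-SVP in the gas phase of the endo meta path lies 1.8 kcal/mol below that of the exo meta path. The endo meta path is favoured over the exo meta path, of the paths computed. Between the two endo members, the barrier in electronic energy above the separated molecules at ωB97M-V/def2-TZVP//B3LYP-D3(BJ)/def2-SVP in the gas phase of the endo meta path lies 3.5 kcal/mol below that of the endo ortho path.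

What sets the four transition states apart? Do the two new bonds of the ortho paths stand apart from each other at that point? C6-O4 and C3-C1 are about equally far along at the transition state of the exo ortho path, and C6-O4 and C3-C1 are about equally far along at the transition state of the endo ortho path. And where on the path do the transition states stand? The transition state is central in all four paths.

The charges offer a further contrast between the paths. At C6 the ortho pair carries -0.11 e on C6 at the transition state of the exo ortho path and -0.12 e on C6 at the transition state of the endo ortho path. The meta pair carries -0.29 e on C6 at the transition state of the exo meta path and -0.29 e on C6 at the transition state of the endo meta path. At O4 the ortho pair shows -0.42 e on O4 at the transition state of the exo ortho path and -0.43 e on O4 at the transition state of the endo ortho path. The meta pair shows -0.45 e on O4 at the transition state of the exo meta path and -0.46 e on O4 at the transition state of the endo meta path.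

Does the charge on O4 at the transition state go along with the barrier here?

Among the four paths, in every pair that differs in both, the lower barrier in electronic energy above the separated molecules at ωB97M-V/def2-TZVP//B3LYP-D3(BJ)/def2-SVP in the gas phase goes with the more negative charge on O4 at the transition state; in three further pairs the barrier differs though that charge does not.

Now the reaction energies. In rising order of the reaction energy in electronic energy between the separate, relaxed molecules of the two sides at ωB97M-V/def2-TZVP//B3LYP-D3(BJ)/def2-SVP in the gas phase: the endo meta path, -27.0 kcal/mol; the exo meta path, -25.9 kcal/mol; the endo ortho path, -24.5 kcal/mol, and the exo ortho path, -24.4 kcal/mol, about the same.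

Does the reaction energy go along with the barrier here?

Among the four paths, in every pair that differs in both, the lower barrier in electronic energy above the separated molecules at ωB97M-V/def2-TZVP//B3LYP-D3(BJ)/def2-SVP in the gas phase goes with the lower reaction energy between the separate, relaxed molecules of the two sides; in one further pair the barrier differs though the reaction energy does not.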